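Student: How high is the barrier for this exchange, and what does its transition state look like? The reaction is `C=[CH:3]C.C[N:5](C)[C:4](=O)O>>C=[C:3](C)[N:5](C)C.O=[CH:4]O`.

Tutor: Begin with what the forecaster could see, and what not. It had the structures, the bonds that change, the level, the medium and the question, and it had no number from the calculation. So read the drawing first: partner A is `C=[CH:3]C`, which bears H3 and C3, and partner B is `C[N:5](C)[C:4](=O)O`, which bears C4 and N5. In partner A, C3 carries H3 and a methyl group and is double-bonded to a methylene end. In partner B, N5 carries two methyl groups and is bonded to C4, which also bears a carbonyl oxygen and a hydroxyl group. On the right of the arrow, N5 is bonded to C3 and the former H3 is bonded to C4. The bonds C3-H3 and N5-C4 break, and the bonds N5-C3 and C4-H3 form. The reacting atoms H3, C3, N5 and C4 make up a ring of four atoms at the transition state.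

From these structures the forecaster reasoned that neither partner would make the exchange easy. It judged C3-H3 to be a strong bond because H3 would stand on a trigonal carbon. It reasoned that N5-C4 would be reluctant to break because the nitrogen lone pair would be delocalized into the carbonyl. The forecaster assumed poor overlap in the four-center arrangement because H3 would have one spherical orbital to share between the breaking and forming bonds. The forecaster concluded that these obstacles would all go into the barrier. It expected the products not to recover the lost conjugation, so the step should be uphill. That uphill step should push the transition state toward the product side. The forecaster pictured H3 close to midway between C3 and C4, so C3-H3 should be stretched at the saddle point. It expected N5-C4 to be on the way to cleavage there as well.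

Now to the calculation. For the energies, the level is B3LYP-D3(BJ)/def2-SVP in the gas phase and the energies are given in electronic energy, unless something else is named; a barrier is counted from the complex of the two partners. The climb comes out as an 85.4 kcal/mol barrier in electronic energy above the separated molecules at B3LYP-D3(BJ)/def2-SVP in the gas phase. Where does that energy go? The 52.1 kcal/mol of electronic energy to distort partner A, the 29.3 kcal/mol of electronic energy to distort partner B and the electronic interaction energy of 4.0 kcal/mol between them add up to the barrier of 85.4 kcal/mol in electronic energy above the separated molecules at B3LYP-D3(BJ)/def2-SVP in the gas phase. The second way of counting the climb gives a 92.0 kcal/mol barrier in electronic energy above the complex of the two partners at B3LYP-D3(BJ)/def2-SVP in the gas phase; the blind forecast of 65.0 kcal/mol for the barrier in electronic energy above the complex of the two partners at B3LYP-D3(BJ)/def2-SVP in the gas phase was 27.0 kcal/mol too low. One caution: in a basis of this size each partner borrows the other's basis functions once the two are close, which lowers the complex and the transition state by a few kcal/mol against the separated molecules (basis-set superposition). The step as a whole has a reaction energy of 13.4 kcal/mol in electronic energy between the minima at the two ends of the path at B3LYP-D3(BJ)/def2-SVP in the gas phase. Between the frontier orbitals of the two partners, the gap from the HOMO of partner A to the LUMO of partner B, 8.4 eV, is larger than the gap from the HOMO of partner B to the LUMO of partner A, 7.1 eV.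

Next, the geometry. Partner A enters with a C3-H3 distance of 1.10 Å at the reactant end of the path, and the saddle point has a C3-H3 distance of 1.29 Å at the transition state. The forecast of 1.40 Å for C3-H3 was 0.11 Å too long. Partner B enters with an N5-C4 distance of 1.36 Å at the reactant end of the path, and the saddle point has an N5-C4 distance of 1.57 Å at the transition state. The forecast of 1.95 Å for N5-C4 was 0.38 Å too long. For one new bond, the transition state has a C4-H3 distance of 1.67 Å, and the path closes with a C4-H3 distance of 1.11 Å at the product end of the path. At the transition state, H3 thus sits closer to C3 than in the forecaster's near-midway picture. The other new bond shows an N5-C3 distance of 1.59 Å at the transition state, and the path closes with an N5-C3 distance of 1.40 Å at the product end of the path.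

What about the electrons at that point? For this part, bond orders are Wiberg bond orders in the IAO basis and charges are IAO charges. Partner B has given up 0.23 e of charge at the transition state, and partner A has taken up 0.23 e of charge at the transition state. Among the new bonds, the bond order of N5-C3 at the transition state, 0.79, is larger than that of C4-H3, 0.23. The two old bonds stand at C3-H3 with a bond order of 0.57 at the transition state and N5-C4 with a bond order of 0.76.

How far has each bond come? N5-C3 has covered 69% of the way to its product bond order, and C4-H3 has covered 26% of the way to its product bond order. C3-H3 has covered 39% of the way to its product bond order, and N5-C4 has covered 37% of the way to its product bond order. Put side by side, at the transition state, C3-H3 is less advanced than N5-C3. Along the path the bonds change in one stage, and along the path C3-H3 and C4-H3 change together. The four forming and breaking bonds have made 43% of their change in bond order on average at the transition state.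

That leaves the look of the saddle point. The blind forecast that the transition state would be late does not hold: this is a central transition state.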